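Which bonds have to be made and broken in `[CH:1]#[N+:8][CH2-:5].C[C:6](C=O)=[CH2:4]>>C[C@:6]1(C=O)[CH2:5][N:8]=[CH:1][CH2:4]1`, and how does its barrier differ between two kinds of calculation?

No bond has to be broken outright, and two have to be made: C1-C4 and C5-C6. C4-C6 drops to a single bond, and C1-N8 drops from a triple to a double bond.

The step drawn here, read from left to right, is a 1,3-dipolar cycloaddition of a nitrile ylide to an alkene.

Take the two molecules in turn. The ylide, `[CH:1]#[N+:8][CH2-:5]`, is a chain of three heavy atoms. C1 is a terminal carbon with one hydrogen, joined by a triple bond to N8. N8 stands in the middle of the chain and carries the formal positive charge. C5, at the other end, is a methylene carbon with the formal negative charge.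

The alkene, `C[C:6](C=O)=[CH2:4]`, has its double bond between C4 and C6. C4 is a terminal methylene carbon with two hydrogens. C6 has no hydrogen: it bears a methyl group and a formyl group, and the carbon-oxygen double bond of that formyl group appears unchanged in the product.

The two ends of the ylide chain are the atoms that meet the two alkene carbons: C1 meets C4, and C5 meets C6. The hydrogen-bearing end of the ylide therefore pairs with the terminal methylene of the alkene, and the methylene end of the ylide pairs with the carbon that holds the methyl and formyl groups.

The product, `C[C@:6]1(C=O)[CH2:5][N:8]=[CH:1][CH2:4]1`, holds a new five-membered ring of C6, C5, N8, C1 and C4. N8 is now a neutral imine nitrogen, and C1, with its one hydrogen, is the imine carbon. C4 and C5 are ring methylene carbons, and C6 is a quaternary ring carbon, drawn with one configuration, that keeps its methyl and formyl groups.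

Geometries from B3LYP-D3(BJ)/def2-SVP; on them electronic energies in the gas phase, barriers from the complex of the two partners. From the separated molecules this step's barrier at B3LYP-D3(BJ)/def2-SVP reads -0.7 kcal/mol: the minus sign means that the saddle point lies below them; they first bind to a complex 5.2 kcal/mol below them, and from that complex the barriers here are counted. One caution: in a basis of this size each partner borrows the other's basis functions once the two are close, which lowers the complex and the transition state by a few kcal/mol against the separated molecules (basis-set superposition). +2.1 kcal/mol: by so much this step's barrier moves from B3LYP-D3(BJ)/def2-SVP, 4.5 kcal/mol, to ωB97M-V/def2-TZVP, 6.6 kcal/mol. The class's own record, 193 steps computed alike: a median move of +1.3 kcal/mol, eight of ten from +0.5 kcal/mol to +1.9 kcal/mol: this step lies over the upper end of that span. What to allow for on a next step of this class computed alike: 0.8 kcal/mol around the barrier at B3LYP-D3(BJ)/def2-SVP with the class's median added, as in eight of ten or more of these steps. This step's own sum, 5.8 kcal/mol, misses its barrier at ωB97M-V/def2-TZVP by 0.8 kcal/mol: within the allowance; the allowance is the longer of the span's two sides, so a step beyond the span's nearer end can still lie within the allowance; with nothing added the two barriers lie 2.1 kcal/mol apart; this step is one of the 193 steps counted.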